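Look first at what sits on the reacting atoms in the two molecules as drawn. In `[CH2:7]=[C:4]=O`, the middle carbon C4 carries the oxygen, and the terminal carbon C7 carries two hydrogens. In `O=[C:8]=[CH:1]F`, the middle carbon C8 again carries an oxygen, while the terminal carbon C1 carries one hydrogen and the fluorine. Neither molecule has a ring yet. In each, a carbon-carbon double bond and a carbon-oxygen double bond meet at the middle carbon.

Which bonds must change? Two new bonds form, C7-C8 and C4-C1. So the terminal carbon of each molecule joins the middle carbon of the other. C7-C4 drops to a single bond, and C1-C8 drops to a single bond too. The molecule drawn on the right is a four-membered ring with two carbonyl groups and one fluorine. In that ring C4 stands opposite C8, and C7 stands opposite C1.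

As drawn, from left to right, this step is a [2+2] cycloaddition of two ketenes to a cyclobutane-1,3-dione.

What would you say from the drawings alone? Let us follow a forecaster who had the structures and no numbers. The forecaster reasoned that each ketene would carry an electron-poor middle carbon and an electron-rich end. The forecaster assumed that the two new bonds would not close evenly. One donor-acceptor contact should govern the approach. With only hydrogens on it, C7 should be the better donor. One would expect the fluorine on C1 to weaken that carbon as a donor and to strengthen C8 as an acceptor. The forecaster concluded that the best donor would meet the best acceptor at C7-C8, and that C4-C1 would trail. The path should then run in two stages through a single transition state. The forecaster pictured a first stage of bond formation with charges kept apart, and it reasoned that the ring closure would end that separation. The forecaster thought that twisting the two cumulenes and building a four-membered ring would both cost energy. The forecaster judged that the transition state should lie centrally along the path, with one bond advanced and the other still long.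

Now the calculation: the level is B3LYP-D3(BJ)/def2-SVP in the gas phase and the energies are given in electronic energy, unless something else is named; a barrier is counted from the complex of the two partners. Bond orders are Wiberg bond orders in the IAO basis.

Which distances do you watch along the path? Watch C7-C8 and C4-C1, the two contacts that become new ring bonds. Here is where they stand on the climb: 25% into the stretch of the path in which the bonds change, the electronic energy at B3LYP-D3(BJ)/def2-SVP in the gas phase stands at 8.9 kcal/mol above the complex of the two partners; C7-C8 is 1.85 Å long (bond order 0.50), C4-C1 is 2.83 Å long (0.08).

Where does the transition state lie? The transition state lies at 27% of the stretch of the path in which the bonds change. The blind forecast that the transition state would be central does not hold: judged by how far the bond changes have come, the transition state is early.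

And how high is it? The saddle point gives a barrier in electronic energy above the complex of the two partners at B3LYP-D3(BJ)/def2-SVP in the gas phase that comes to 9.0 kcal/mol. Beside it stands a barrier in electronic energy above the complex of the two partners at ωB97M-V/def2-TZVP//B3LYP-D3(BJ)/def2-SVP in the gas phase that comes to 11.8 kcal/mol. As for the height, the blind forecast of 27.0 kcal/mol for the barrier in electronic energy above the complex of the two partners at B3LYP-D3(BJ)/def2-SVP in the gas phase was 18.0 kcal/mol too high.

Now look at the same two contacts on the product side of the saddle point. 49% into the stretch of the path in which the bonds change, the electronic energy at B3LYP-D3(BJ)/def2-SVP in the gas phase stands at 5.2 kcal/mol above the complex of the two partners; C7-C8 is 1.60 Å long (bond order 0.81), C4-C1 is 2.41 Å long (0.35). At 49% of that stretch the path is not yet at its end: the energy there lies 35.8 kcal/mol above the minimum at the product end of the path. The calculation gives a reaction energy of -30.6 kcal/mol in electronic energy between the minima at the two ends of the path at B3LYP-D3(BJ)/def2-SVP in the gas phase.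

Do the two bonds change together or one after the other? The blind forecast that C7-C8 would change before C4-C1 along the path holds: along the path C4-C1 lags behind C7-C8. C7-C8 reaches half of its change at 24% of the stretch of the path in which the bonds change, and C4-C1 reaches half of its change at 60% of that stretch.

What of the shape of the path? The blind forecast that the path would run in two stages does not hold: the path has a single stage.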